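The ring of five reacting atoms at the saddle point is to be read from the labels of this reaction: `N#C[C:4]#[N+:3][O-:6].CO/[CH:1]=[CH:8]\C>>CO[C@@H:1]1[C:4](C#N)=[N:3][O:6][C@@H:8]1C`. As drawn, from left to right, this step is a 1,3-dipolar cycloaddition of a nitrile oxide to an alkene.

The nitrile oxide `N#C[C:4]#[N+:3][O-:6]` supplies three reacting atoms in a chain, C4, N3 and O6. C4 is joined to N3 by a triple bond, N3 carries the formal positive charge and O6 the formal negative charge. The one substituent on C4 is a cyano group, which lies outside the reacting atoms and is drawn unchanged on both sides of the arrow. The alkene `CO/[CH:1]=[CH:8]\C` supplies two reacting atoms, C1 and C8, linked by a double bond. C1 bears a methoxy group and one hydrogen, and C8 bears a methyl group and one hydrogen. As drawn, the methoxy and methyl groups stand cis across C1-C8.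

Two bonds form between the two molecules: C4-C1 joins the carbon of the nitrile oxide to the methoxy-bearing carbon, and O6-C8 joins the oxygen of the nitrile oxide to the methyl-bearing carbon. The reaction as drawn covers this one pairing of the ends. C4-N3 drops to a double bond and C1-C8 drops to a single bond. N3-O6 is drawn as a single bond on both sides of the arrow, and the formal charges on N3 and O6 are absent from the product.

The product `CO[C@@H:1]1[C:4](C#N)=[N:3][O:6][C@@H:8]1C` is a neutral ring of five atoms with a new carbon-carbon bond and a new carbon-oxygen bond. C4 now bears the cyano group beside its double bond to N3, and C1 and C8 are stereocentres.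

B3LYP-D3(BJ)/def2-SVP, gas phase, for energies, geometries and harmonic frequencies alike; in this class two molecules meet at the saddle point, and both barriers count from the separated molecules. Added here is the change in zero-point energy, the energy that a molecule's vibrations keep even at absolute zero. A correction of +0.2 kcal/mol leads from 9.6 kcal/mol in electronic energy to 9.8 kcal/mol with zero-point energy. Four in five of 1,460 counted reactions of the class show a correction from +0.2 kcal/mol to +1.2 kcal/mol, median +0.8 kcal/mol. Among these reactions a correction of +0.8 kcal/mol brought the electronic barrier to the one with zero-point energy, within a margin of 0.6 kcal/mol, in at least four cases in five. Here: 9.6 kcal/mol plus 0.8 kcal/mol makes 10.4 kcal/mol, against 9.8 kcal/mol computed: 0.6 kcal/mol apart, inside the margin.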